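`O=c1nc(-c2ccc([N+](=O)[O-])c[c:1]2[Br:2])ss1.[Cu:4]<-1(<-[n]2c(-c3cccc[n]31)cccc2)[N:3]1CCCC1=O`

A: On both sides of the step the benzene ring carries its nitro group and its five-membered ring with two bonded sulfurs, and every ligand stays on Cu4.

B: The step joins an aryl bromide and a copper complex: `O=c1nc(-c2ccc([N+](=O)[O-])c[c:1]2[Br:2])ss1.[Cu:4]<-1(<-[n]2c(-c3cccc[n]31)cccc2)[N:3]1CCCC1=O>>[Cu:4]<-1([N:3]2CCCC2=O)(<-[n]2ccccc2-c2[n]1cccc2)([Br:2])[c:1]1cc([N+]([O-])=O)ccc1-c1ssc(=O)n1`.

A: What happens here is the cleavage of an aryl-halogen bond at a neutral copper complex, an oxidative addition.

B: The ligands on Cu4 at the start include bipyridine and a deprotonated pyrrolidinone. C1 carries Br2 and stands beside the ring carbon holding the sulfur heterocycle, and the nitro group sits meta to C1.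

A: As drawn, Cu4-C1 and Cu4-Br2 form, and C1-Br2 breaks. At the start the two drawn molecules lie together as one complex.

B: At the start the aryl halide lies beside the complex and is not bound to Cu4, so the barrier holds its whole approach.

A: Geometries and energies are those of a neural network potential, OrbMol v2.

B: All three points were computed with paired spins, as a singlet.

A: The forecaster saw the drawing, the kind of step, the method and a note on the starting form, but no number. The forecaster took Cu4 for an electron-rich centre, its filled d shell pushed up by the anionic amide nitrogen N3 and the chelating bipyridine, yet it judged the trivalent state costly for copper and looked for a substantial barrier. It counted the nitro group and the electron-poor heterocycle as help, both pulling the carbon-bromine antibonding level down and easing charge onto the ring. It judged that the heterocycle also added some crowding near Cu4, though its sulfur or nitrogen might have offered a faint stabilising contact. It reasoned that attraction already banked in the starting pair, and the lack of any surrounding medium for a polar saddle point, both pushed the barrier up. It pictured the product as a crowded five-coordinate trivalent copper centre whose new bonds only partly repaid the broken carbon-bromine bond and the oxidation, and it placed that product uphill. It expected an uphill step to have a fairly late, three-centred saddle point, with Cu4-C1 almost formed and C1-Br2 partly stretched.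

B: OrbMol v2 was fitted to ωB97M-V/def2-TZVPD; a small network taught at this level on like steps corrected the electronic energies.

A: The electronic energies hold no zero-point energy.

B: The measure is gas-phase electronic energy, from the starting form.

A: The path passes over a saddle point 24.2 kcal/mol above the start.

B: The barrier counts from a single arrangement and conformer of the partners, and a lower one is not ruled out.

A: On the barrier the forecaster gave 26.0 kcal/mol, which is 1.8 kcal/mol too high. The step ends 14.7 kcal/mol above its start. The guess for the end minus the start, 7.0 kcal/mol, turned out 7.7 kcal/mol too low.

B: Now the geometry. C1-Br2 is 1.89 Å before the step, 2.24 Å in the transition structure and 2.96 Å after the step. On C1-Br2 at the saddle the forecaster offered 2.20 Å, which is 0.04 Å too short.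

A: Cu4-C1 is 2.00 Å at the transition state and 1.89 Å after the step. For Cu4-C1 at the saddle the guess, 2.00 Å, equals what was computed.

B: At the transition state Cu4-Br2 is 2.40 Å, after the step 2.33 Å. At the transition state Cu4-N3 is 1.95 Å, after the step 1.88 Å.

A: The angle C1-Cu4-Br2 runs from 60° in the transition state to 88° after the step. The angle N3-Cu4-C1 runs from 89° in the transition structure to 83° after the step. One nitrogen of the chelating ligand is held only loosely by copper once this step has ended.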